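What does the calculation say about this ring closure: how high is the barrier, and how long are the two changing bonds at the transition state?

Let us begin with what the forecaster had in front of it: the structures and the list of bonds that change, and no number of the calculation at all. It saw this reaction: `c1([nH]c(nc1C)CC)C[N:5](CCC[CH2:2][Br:7])[C@H]1[C@H](C)[C@@H]2C([C@@H](C2)C1)(C)C>>C(C)c1[nH]c(C[N+:5]2(CCC[CH2:2]2)[C@H]2[C@H](C)[C@@H]3C([C@@H](C3)C2)(C)C)c(C)n1.[Br-:7]`.

What happens here is a displacement of bromide by an amine of the same chain, which closes a ring.

Read the drawing first. N5 carries three groups, and one of them is a butyl chain whose terminal carbon C2 bears Br7. Across the arrow, N5-C2 forms and C2-Br7 breaks. The product holds a new ring of five atoms, with a positive charge on its nitrogen, next to a bromide anion.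

Now the forecast. The forecaster reasoned that turning a neutral molecule into separated charges should make the step costly. The forecaster expected several features to lower that cost. It thought a tertiary amine a strong nucleophile and the primary carbon C2 easy to reach. It judged bromide a good leaving group. It reasoned that the five-membered closure should come close enough to a linear approach. It also pictured the imidazole ring stabilising the departing bromide. The forecaster concluded that these effects should net out to one committed figure for the barrier. The forecaster reasoned that C2-Br7 should be greatly stretched at the saddle point, with extensive charge transfer to bromide. It judged that N5-C2 should be fairly advanced there and clearly longer than its final length in the ring.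

Now we can open the calculation.

The energies and coordinates were taken from OrbMol v2, which is a neural network potential.

For the energies, the measure is gas-phase free energy (298 K, 1 atm, low modes treated after Grimme), from the minimum at the start of the path, unless noted.

The step carries a barrier of 26.5 kcal/mol. The blind forecast of 24.0 kcal/mol for the barrier ended up 2.5 kcal/mol too low. The path started from a single starting conformer.

Next comes a reaction energy of -5.7 kcal/mol from the first minimum to the last, with the products together as an ion pair.

Let us look at the bonds themselves. GFN2-xTB yielded the Wiberg bond orders. The saddle point shows a bond order of 0.29 for N5-C2 at the transition state, beside a bond order of 0.58 for C2-Br7.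

Take the lengths, with the bond to bromine as the first case. The optimised structures have C2-Br7 at 1.96 Å at the path's start, and beside it stands C2-Br7 at 2.46 Å at the saddle point. The forecast of 2.60 Å for C2-Br7 came out 0.14 Å too long.

Then comes the bond to nitrogen. The computed geometries give N5-C2 at 1.52 Å at the product end of the path, and beside that stands N5-C2 at 2.11 Å in the transition structure. The forecast of 2.08 Å for N5-C2 was 0.03 Å too short. The potential was trained to match ωB97M-V in def2-TZVPD.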